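The forecaster thought of one concerted move on seeing these two structures: two hydrogens would leave the nitrogen chain of one molecule and land on the two ends of the nitrogen double bond of the other. Let us fix the cast so that you can follow it. Partner A is `C[NH:7][NH:2]N`, which bears N2, H7, H2 and N7, and partner B is `[H]/[N:8]=[N:9]/[H]`, which bears N8 and N9. In partner A, N7 carries the methyl group and H7, and N2 carries the amino group and H2. In partner B, N8 and N9 are joined by the double bond. Read the change off the drawings: N9-H2 and N8-H7 form, N2-H2 and N7-H7 break, N2-N7 rises to a double bond and N9-N8 drops to a single bond. You end with `C/N=N/N` and `NN`.

What would the forecaster make of that? It pictured both hydrogens moving around a closed ring through N2, H2, N9, N8, H7 and N7, and it reasoned that this ring should keep the two motions coupled. The forecaster reasoned that the step would trade one nitrogen-nitrogen double bond for another and two nitrogen-hydrogen bonds for two others. It concluded that the reaction should be close to thermoneutral. With that balance and that ring the barrier above the initial complex should be moderate, and the forecaster guessed a figure for it. And the transition state? The forecaster inferred from the same balance that it would lie centrally along the path, with the breaking and forming bonds both stretched. It expected N2-H2 to be a little shorter than N9-H2 at that point.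

Turn now to the calculation. Unless something else is named, an energy here is an electronic energy at ωB97M-V/def2-TZVP on geometries from B3LYP-D3(BJ)/def2-SVP in the gas phase, and a barrier is counted from the complex of the two partners. Start with the overall balance of the step. The calculation gives a reaction energy of -18.7 kcal/mol in electronic energy between the minima at the two ends of the path at ωB97M-V/def2-TZVP//B3LYP-D3(BJ)/def2-SVP in the gas phase. At this level the step runs further downhill than the nearly thermoneutral balance that the forecaster expected. What does each partner pay on the way to the saddle point? The 38.0 kcal/mol of electronic energy to distort partner A, the 4.5 kcal/mol of electronic energy to distort partner B and the electronic interaction energy of -33.8 kcal/mol between them add up to the barrier of 8.7 kcal/mol in electronic energy above the separated molecules at B3LYP-D3(BJ)/def2-SVP in the gas phase. Which pairing of frontier orbitals lies closer? The gap from the HOMO of partner A to the LUMO of partner B at B3LYP-D3(BJ)/def2-SVP, 4.8 eV, is smaller than the gap from the HOMO of partner B to the LUMO of partner A at B3LYP-D3(BJ)/def2-SVP, 7.8 eV. So how high is the climb? The calculated answer is a barrier of 29.5 kcal/mol in electronic energy above the complex of the two partners at ωB97M-V/def2-TZVP//B3LYP-D3(BJ)/def2-SVP in the gas phase. The blind forecast of 18.0 kcal/mol for the barrier in electronic energy above the complex of the two partners at ωB97M-V/def2-TZVP//B3LYP-D3(BJ)/def2-SVP in the gas phase lies 11.5 kcal/mol under the calculated value.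

Now the geometry of the ring. Take H2, the hydrogen on N2. The optimised structures have an N2-H2 distance of 1.02 Å at the reactant end of the path and an N2-H2 distance of 1.36 Å at the transition state. The forecast of 1.28 Å for N2-H2 is 0.08 Å shorter than the calculated value and counts as a hit. What waits for H2 on the other side? This bond comes with an N9-H2 distance of 1.02 Å at the product end of the path and an N9-H2 distance of 1.22 Å at the transition state. The forecast of 1.36 Å for N9-H2 is 0.14 Å longer than the calculated value. The guess that N2-H2 would be shorter than N9-H2 at the transition state does not hold: N2-H2 is the longer of the two. H7 is the other hydrogen on the ring. Here you find an N7-H7 distance of 1.11 Å and an N8-H7 distance of 1.64 Å.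

Next come the electrons. Bond orders are Wiberg bond orders in the IAO basis and charges are IAO charges, at B3LYP-D3(BJ)/def2-SVP. Look at N8, the nitrogen that receives H7. You meet N8 with a charge of -0.25 e at the reactant end of the path and N8 with a charge of -0.38 e at the transition state. On partner A, the pair to look at is N2 with a charge of -0.24 e at the reactant end of the path and N2 with a charge of -0.16 e at the transition state.

How far has each transfer come? For H2, N2-H2 has covered 55% of the way to its product bond order, and N9-H2 has covered 55% of the way to its product bond order. For H7, N7-H7 has covered 25% of the way to its product bond order, and N8-H7 has covered 23% of the way to its product bond order. The two nitrogen-nitrogen bonds stand at a bond order of 1.22 for N2-N7 and a bond order of 1.43 for N9-N8. On average the four forming and breaking bonds stand at 40% of their change in bond order. As for the place of the saddle point, the blind forecast that the transition state would be central does not hold: the saddle point is early.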